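Exam question: trace this step from the reactant end of its path to the product end, bond by bond, and state where the transition state lies and how high it stands.

Answer: begin at the reactant end of the path, before any bond has started to change, with the reaction as drawn, `COCC[N+:6]([B-:7](F)(F)[CH2:2][CH:8]=[CH2:5])=[CH2:3]>>COCC[N:6]([B:7](F)F)[CH2:3][CH2:5][CH:8]=[CH2:2]`. As drawn, from left to right, this step is a transfer of the allyl group from boron to the imine carbon within the adduct of an allylborane with an imine, over a ring of six, giving an aminoborane.

In the reactant, B7 carries two fluorine atoms and the allyl group, joined through C2, and it bears the formal negative charge. N6 is bonded to B7, carries the methoxyethyl chain and bears the formal positive charge; its double bond goes to the methylene carbon C3. The allyl group has its double bond between C8 and the terminal carbon C5. Reading the two sides of the arrow against each other, C5-C3 forms and C2-B7 breaks: one new bond and one lost. C5-C8 drops to a single bond, C8-C2 rises to a double bond, and N6-C3 drops to a single bond. In the product, N6 carries the boron with its two fluorine atoms, the methoxyethyl chain and a butenyl chain running through C3, C5, C8 and C2.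

Here by bond order is meant the Wiberg bond order in the IAO basis, by charge the IAO charge. Throughout, unless something else is named, barriers are counted from the minimum at the reactant end of the path and given in electronic energy, in the gas phase, at B3LYP-D3(BJ)/def2-SVP.

The atoms to watch are C5 and C3 on one side, C2 and B7 on the other. In the calculation, the point at 4% of the stretch of the path in which the bonds change has an electronic energy at B3LYP-D3(BJ)/def2-SVP in the gas phase of 2.6 kcal/mol above the minimum at the reactant end of the path, with 2.74 Å for C5-C3 (bond order 0.07), 1.68 Å for C2-B7 (0.81).

Where does the transition state lie on this path? The transition state is reached at 45% of the stretch of the path in which the bonds change. Early or late is judged here by the bond orders: on average the two forming and breaking bonds have come 41% of their way at the transition state (early under 40%, late over 60%), which makes it central; the place on the way, in per cent of the stretch, is a second measure. The reacting atoms C3, N6, B7, C2, C8 and C5 form a ring of six there, a boat.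

How high does that transition state stand? The calculation gives a barrier of 9.3 kcal/mol at B3LYP-D3(BJ)/def2-SVP in the gas phase, in electronic energy, above the minimum at the reactant end of the path. Alongside it stands a barrier of 13.0 kcal/mol at ωB97M-V/def2-TZVP//B3LYP-D3(BJ)/def2-SVP in the gas phase, in electronic energy, above the minimum at the reactant end of the path.

Do C5-C3 and C2-B7 change together or one after the other? Along the path C5-C3 and C2-B7 change together. The path has a single stage.

Beyond the transition state, the bonds to read are again C5-C3 and C2-B7. On the computed path, the point at 76% of the stretch of the path in which the bonds change has an electronic energy at B3LYP-D3(BJ)/def2-SVP in the gas phase of 6.3 kcal/mol below the minimum at the reactant end of the path, with 1.72 Å for C5-C3 (bond order 0.86), 2.25 Å for C2-B7 (0.16). The point at 76% of that stretch is not the path's end: its energy stands 19.2 kcal/mol above the minimum at the product end of the path. The step has a -25.5 kcal/mol reaction energy at B3LYP-D3(BJ)/def2-SVP in the gas phase, in electronic energy, between the minima at the two ends of the path.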